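Notes to self on the ethane loss from `C[CH2:6][CH2:4][N:5]1[CH2:9][C@H]1C`. Bond list to start: C6-C4 breaks, C9-H9 breaks, and C6-H9 forms. With labels the step is `C[C@H]1[N:5]([CH2:4][CH2:6]C)[CH2:9]1>>C[C@H]1[N+:5]([CH2-:4])=[CH:9]1.C[CH3:6]`.

Reading the reactant `C[C@H]1[N:5]([CH2:4][CH2:6]C)[CH2:9]1`: N5 is the ring nitrogen of a three-membered ring and carries the propyl chain through C4. C6 is the next carbon of that chain. C9 is the ring methylene carbon and holds H9. The ethyl end, C6 plus its methyl group, takes H9 along and leaves as `CC`. What stays is `C[C@H]1[N+:5]([CH2-:4])=[CH:9]1`. As drawn, C4 there is a carbanionic methylene on a positively charged N5, and N5-C9 rises to a double bond. The three-membered ring is still closed in this product.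

At the saddle point the reacting atoms H9, C6, C4, N5 and C9 form a ring of five atoms. The saddle point and the minima on both sides were optimised at B3LYP-D3(BJ)/def2-SVP; each other level is a single point on those structures.

Questions for this page. How high is the barrier at the geometry's own level? What does each of the other levels give for it? What does the dispersion term do to it? What does the reaction energy come to at each level?

Convention before any energy: barriers are counted from the minimum at the reactant end of the path; unless something else is named they are given in electronic energy, in the gas phase, at B3LYP-D3(BJ)/def2-SVP.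

Barriers, going through the levels by name: the barrier in electronic energy above the minimum at the reactant end of the path in the gas phase, always with the saddle point and the minima on both sides as optimised at B3LYP-D3(BJ)/def2-SVP, comes to 87.5 kcal/mol at B3LYP-D3(BJ)/def2-SVP, 87.2 kcal/mol at B3LYP/def2-SVP, 96.4 kcal/mol at M06-2X/def2-TZVP and 96.9 kcal/mol at ωB97M-V/def2-TZVP.

Reaction energies get their own paragraph. At the geometry's own level the calculation finds a reaction energy of 53.6 kcal/mol in electronic energy between the minima at the two ends of the path at B3LYP-D3(BJ)/def2-SVP in the gas phase. With the dispersion term left off there is a reaction energy of 51.8 kcal/mol in electronic energy between the minima at the two ends of the path at B3LYP/def2-SVP//B3LYP-D3(BJ)/def2-SVP in the gas phase. Next in the list stands a reaction energy of 58.7 kcal/mol in electronic energy between the minima at the two ends of the path at M06-2X/def2-TZVP//B3LYP-D3(BJ)/def2-SVP in the gas phase. The fourth entry is a reaction energy of 60.4 kcal/mol in electronic energy between the minima at the two ends of the path at ωB97M-V/def2-TZVP//B3LYP-D3(BJ)/def2-SVP in the gas phase.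

Now the shifts, same order of levels. On the dispersion term: at B3LYP-D3(BJ)/def2-SVP, in electronic energy, the D3(BJ) dispersion term moves the barrier, counted from the minimum at the reactant end of the path, by 0.3 kcal/mol, which counts as about the same. Then, set against B3LYP-D3(BJ)/def2-SVP, M06-2X/def2-TZVP//B3LYP-D3(BJ)/def2-SVP raises the barrier, counted from the minimum at the reactant end of the path, by 8.8 kcal/mol, both in electronic energy in the gas phase. And to finish, set against B3LYP-D3(BJ)/def2-SVP, ωB97M-V/def2-TZVP//B3LYP-D3(BJ)/def2-SVP raises the barrier, counted from the minimum at the reactant end of the path, by 9.4 kcal/mol, both in electronic energy in the gas phase.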